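Student: How high is the barrier for this step, and how long are the two changing bonds at the transition state?

Tutor: Let us begin with what a forecaster could see, and what not. It could see the drawn structures and which bonds change, and it could see no number from the calculation. Here is the reaction as drawn: `COc1ccc(-c2nc3cc(N4CCN(C5CCCC5)CC4)ccn3c2CN2CCCC2)[c:8]([O-:6])c1.[CH3:4][Br:7]>>COc1ccc(-c2nc3cc(N4CCN(C5CCCC5)CC4)ccn3c2CN2CCCC2)[c:8]([O:6][CH3:4])c1.[Br-:7]`. As drawn, from left to right, this step is a displacement of halide from an alkyl halide by an aryloxide. Take the structures in turn. O6 sits on the ring carbon C8 and carries the negative charge, and C4 is the methyl carbon of bromomethane, bonded to Br7. The O6-C4 bond forms and the C4-Br7 bond breaks. In the products O6 carries the methyl group and bromide stands alone.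

The forecaster reasoned that the methyl carbon C4 should be open to attack. It reasoned that the charge on O6 is spread into the ring, which should make this oxygen a much weaker nucleophile than an alkoxide. It expected bromide to be a good leaving group and the step to be clearly exothermic. The forecaster thought that this should help the barrier, and that the spread charge should raise it again. The forecaster argued that an exothermic step should also give a somewhat early transition state. It expected the forming O6-C4 bond to be long there, well beyond its final length. It expected C4-Br7 to be stretched beyond its length in the reactant.

Now we leave the forecast and turn to the calculation. OrbMol v2, a neural network potential taught on ωB97M-V/def2-TZVPD results, gave the structures and energies; only one starting conformer was followed. Here the level is OrbMol v2 in the gas phase, energies are told in electronic energy and a barrier is measured from the complex of the two partners, save where something else is named. For this step the calculation finds a barrier that comes to 9.5 kcal/mol. The blind forecast of 11.0 kcal/mol for the barrier proved 1.5 kcal/mol too high, which counts as a hit.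

Now for the geometry around C4, where the saddle point shows an angle O6-C4-Br7 of 177° at the transition state. Bond orders help us here too. By bond order is meant the Wiberg bond order from GFN2-xTB, by charge the GFN2-xTB charge, on the potential's geometries. The calculation assigns O6-C4 with a bond order of 0.33 at the transition state, beside C4-Br7 with a bond order of 0.57 and C8-O6 with a bond order of 1.33.

The lengths remain, and the new bond comes next: the computed structures have O6-C4 measuring 1.44 Å at the product end of the path and O6-C4 measuring 2.05 Å at the transition state. The forecast of 2.02 Å for O6-C4 proved 0.03 Å too short, which counts as a hit. Then the bond to bromine, with C4-Br7 measuring 1.97 Å at the reactant end of the path and C4-Br7 measuring 2.34 Å at the transition state. The forecast of 2.30 Å for C4-Br7 proved 0.04 Å too short, which counts as a hit.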